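`Cl[C:8]([CH:4]=[CH2:2])=[CH2:3].COC(=O)[C:7](SC)=[CH2:9]`

Two bonds have to be made in this reaction and none has to be broken: C2-C9 forms between a methylene end of the diene and the methylene end of the alkene, and C3-C7 forms between the other methylene end of the diene and the substituted alkene carbon. Three of the drawn double bonds are given up: C2-C4 drops to a single bond, C8-C3 drops to a single bond and C9-C7 drops to a single bond, while C4-C8 rises to a double bond.

The diene is `Cl[C:8]([CH:4]=[CH2:2])=[CH2:3]`, a chain of four carbons running C3, C8, C4, C2. Its two ends, C3 and C2, are unsubstituted methylene carbons. The inner carbon C8 carries a chlorine atom, and the other inner carbon, C4, carries a hydrogen atom. The alkene is `COC(=O)[C:7](SC)=[CH2:9]`. Its C9 is an unsubstituted methylene carbon, and C7 carries two groups: a methyl ester group, bonded through its carbonyl carbon, and a methylthio group, bonded through sulfur. The substituents thus stand on two atoms: the chlorine on C8, next to the reacting end C3, and the ester and methylthio groups on C7, itself a reacting atom.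

The product is `COC(=O)[C@@:7]1(SC)[CH2:3][C:8](Cl)=[CH:4][CH2:2][CH2:9]1`, a cyclohexene with a ring of six carbons running C7, C3, C8, C4, C2, C9 and back to C7. The chlorine stays on C8, an alkene carbon of the ring whose partner is C4. C7 is now a quaternary ring carbon holding both the ester group and the methylthio group, and it is the one stereocentre as drawn. C3 is a ring methylene between C7 and C8, and C2 and C9 are neighbouring ring methylenes between C4 and C7.

As drawn, this reaction is a Diels-Alder reaction; a card of that class is counted over 39 such reactions that we have computed ourselves, each with a path that joins its two ends; all of them are computed here along the path that puts the dienophile's carbonyl, cyano or nitro group exo (away from the diene's inner carbons) and places the carbon that bears it 1,3 to the diene's substituted carbon on the new ring, and pair a 2-substituted open-chain diene with a 1,1-disubstituted alkene. Energies are electronic energies at ωB97M-V/def2-TZVP//B3LYP-D3(BJ)/def2-SVP in the gas phase; a barrier counts from the separated molecules. The card's median barrier is 17.6 kcal/mol, and eight of ten of its barriers lie between 15.8 kcal/mol and 18.5 kcal/mol. Tried on its own members, each left out in turn, the median of the others misses the calculated barrier by 1.0 kcal/mol on the mean; 90% of these estimates lie within two kcal/mol. Left out in its turn, this reaction is given 17.6 kcal/mol. Computed for this reaction itself, the barrier is 15.4 kcal/mol. That lies under the lower end of the span of the card's middle eight tenths. The estimate came out 2.2 kcal/mol too high, a miss larger than the card's mean error of 1.0 kcal/mol. At the saddle point, C2-C9 measures 1.99 Å to 2.11 Å in eight of ten of the card's reactions, 2.05 Å by the card's estimate and 1.97 Å in the calculation; C3-C7 measures 2.45 Å to 2.64 Å in eight of ten of the card's reactions, 2.53 Å by the card's estimate and 2.97 Å in the calculation. The saddle point is early, judged by how far the bond changes have come.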